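`[H]/[N:9]=[CH:6]/[CH:3]=[C:1]=C.N=[CH2:7]`

Which bonds among C1, C3, C6, C7 and N9 have to be made and broken, and where does H7 end up? You can read that off the reaction as drawn: `[H]/[N:9]=[CH:6]/[CH:3]=[C:1]=C.N=[CH2:7]>>[H]/N=[CH:7]/[C:1](=C)/[CH:3]=[CH:6]\[NH2:9]`. A carbon-carbon bond forms, a hydrogen-nitrogen bond forms, a carbon-hydrogen bond breaks, a carbon-carbon single bond becomes a double bond, a carbon-carbon double bond becomes a single bond and a carbon-nitrogen double bond becomes a single bond: this step and the other members of its class, steps that start from two molecules, taken from a public data set and computed anew, share this pattern of bonds. The class takes in which changing bonds share an atom and leaves out all else in a structure; in size the members go up to 9 non-hydrogen atoms. Take the two molecules in turn. What is the molecule on the left? It is an open chain of four carbons and one nitrogen, an allene carrying an imine group. N9 bears one hydrogen and is doubly bonded to C6. C6 bears one hydrogen and is singly bonded to C3. C3 bears one hydrogen and is doubly bonded to C1, and C1 is doubly bonded to a methylene end. And its partner? It is a one-carbon imine: C7 bears H7 and a second hydrogen and is doubly bonded to a nitrogen that bears one hydrogen. Now the changes. C1-C7 forms, and H7 passes from carbon to nitrogen: C7-H7 breaks and N9-H7 forms. In the same step N9-C6 drops to a single bond, C3-C6 rises to a double bond and C1-C3 drops to a single bond. At the saddle point C1, C3, C6, N9, H7 and C7 make up a ring of six atoms. What do you find new in the product? The C1-C7 bond puts the imine carbon C7, with one hydrogen left, on C1, and C6 now bears an amino group, N9 with two hydrogens. Geometries from B3LYP-D3(BJ)/def2-SVP; on them electronic energies in the gas phase, barriers from the separated molecules. This step's barrier reads 35.1 kcal/mol at M06-2X/def2-TZVP and 36.1 kcal/mol at ωB97M-V/def2-TZVP, a move by +1.0 kcal/mol. In its class, 51 steps computed alike, the same change comes to +0.7 kcal/mol in the median and to between -0.1 kcal/mol and +1.1 kcal/mol in eight of ten: this step lies inside that span. The class moves by +0.7 kcal/mol in the median, by less than its allowance; on a single step the median may help or not; for a next step computed alike expect the barrier at ωB97M-V/def2-TZVP within 0.8 kcal/mol of its barrier at M06-2X/def2-TZVP plus the class's median: in the class itself that held for eight of ten or more of the steps. Taken as it is, this step's barrier at M06-2X/def2-TZVP misses the one at ωB97M-V/def2-TZVP by 1.0 kcal/mol; adding the median gives 35.8 kcal/mol and leaves 0.3 kcal/mol: within the allowance. This step is one of the 51 steps counted.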